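A: In `CC[N:1]=[N+:4]=[N-:9].FC(F)(F)[C:2]#[N:5]>>CC[n:1]1[n:4][n:9][n:5][c:2]1C(F)(F)F`, how high is the barrier, and how far does that number depend on the level of theory?

B: Start with the bonds. Two have to form, N1-C2 and N9-N5, and the drawing has none that breaks outright. N1 is the azide nitrogen that carries the ethyl group, N9 is the far end of the azide chain with its formal negative charge, and N4 between them bears the formal positive charge. C2 and N5 are the two atoms of the cyano group, with the trifluoromethyl group on C2. So the two ends of the azide chain bond to the two ends of one triple bond. C2-N5 is a triple bond on the left and a ring bond on the right; N4-N9 belongs to the open chain on the left and to the ring on the right. The product has a five-membered ring of four nitrogens and one carbon, with the ethyl group on N1 and the trifluoromethyl group on C2.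

The step drawn here, read from left to right, is a 1,3-dipolar cycloaddition of an organic azide to a nitrile.

The saddle point of this step and the minima on both sides were optimised at B3LYP-D3(BJ)/def2-SVP. The other two levels, M06-2X/6-31G(d) and ωB97X-D/6-311+G(d,p), are single points on those geometries. Two questions are open. How high does the saddle point stand above the separated molecules at each level? And how far does each of the other levels lie from the geometry's own?

To begin, energies are given in electronic energy at B3LYP-D3(BJ)/def2-SVP in the gas phase, unless something else is named, and a barrier is counted from the separated molecules. The optimised saddle point carries a barrier of 11.4 kcal/mol in electronic energy above the separated molecules at B3LYP-D3(BJ)/def2-SVP in the gas phase. The single point with the second level gives a barrier of 14.6 kcal/mol in electronic energy above the separated molecules at M06-2X/6-31G(d)//B3LYP-D3(BJ)/def2-SVP in the gas phase. The third level brings a barrier of 16.7 kcal/mol in electronic energy above the separated molecules at ωB97X-D/6-311+G(d,p)//B3LYP-D3(BJ)/def2-SVP in the gas phase.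

Now the two ends of the step, product against reactants. The calculation finds a reaction energy in electronic energy between the separate, relaxed molecules of the two sides at B3LYP-D3(BJ)/def2-SVP in the gas phase that comes to -40.6 kcal/mol. Next comes a reaction energy in electronic energy between the separate, relaxed molecules of the two sides at M06-2X/6-31G(d)//B3LYP-D3(BJ)/def2-SVP in the gas phase that comes to -45.9 kcal/mol. The third entry is a reaction energy in electronic energy between the separate, relaxed molecules of the two sides at ωB97X-D/6-311+G(d,p)//B3LYP-D3(BJ)/def2-SVP in the gas phase that comes to -42.0 kcal/mol.

Now each single point against the geometry's own level. Set against B3LYP-D3(BJ)/def2-SVP, M06-2X/6-31G(d)//B3LYP-D3(BJ)/def2-SVP raises the barrier, counted from the separated molecules, by 3.2 kcal/mol, both in electronic energy in the gas phase. Last, set against B3LYP-D3(BJ)/def2-SVP, ωB97X-D/6-311+G(d,p)//B3LYP-D3(BJ)/def2-SVP raises the barrier, counted from the separated molecules, by 5.3 kcal/mol, both in electronic energy in the gas phase.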